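`CC(C)[C:11](=[CH2:4])/[CH:6]=[CH:1]\[CH:2]=[CH:7]/[CH3:10]`

An isopropyl group sits on C11 and a methyl group, C10, sits on C7 in the reaction as drawn: `CC(C)[C:11](=[CH2:4])/[CH:6]=[CH:1]\[CH:2]=[CH:7]/[CH3:10]>>CC(C)/[C:11]([CH3:4])=[CH:6]/[CH:1]=[CH:2]\[CH:7]=[CH2:10]`.

As drawn, from left to right, this step is a [1,7]-sigmatropic hydrogen shift.

What is the reactant? It is an open-chain triene of seven carbons, joined in the sequence C4, C11, C6, C1, C2, C7, C10. Its double bonds are C11-C4, C1-C6 and C7-C2. The isopropyl group is its only branch. Across C1-C6, C11 and C2 are drawn on the same side; across C7-C2, C1 and C10 are drawn on the same side.

What sits at the two carbons that exchange the hydrogen? C4 is a methylene end with two hydrogens, joined to C11, which bears the isopropyl group and carries no hydrogen. C10 bears H10 and two further hydrogens, and it is joined to C7, which has one hydrogen. C6, C1 and C2 each have one hydrogen as well.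

Which bonds to hydrogen change? H10-C10 breaks and H10-C4 forms. These are the only bonds that form or break, and the seven carbons keep their sequence.

What happens along the chain in the same step? C11-C4, C1-C6 and C7-C2 each drop to a single bond. C6-C11, C2-C1 and C10-C7 each rise to a double bond.

What is new in the product? It is again a triene, now with a methylene end at C10. C4 has become a methyl group bearing the former H10, and it shares C11 with the isopropyl group. Across C6-C11, C4 and C1 are drawn on the same side; across C2-C1, C6 and C7 are drawn on the same side.

Counted from the reactant at its lowest located minimum; in this class one molecule passes through the saddle point; all at B3LYP-D3(BJ)/def2-SVP, geometries and harmonic frequencies too, as an ideal gas at 298.15 K and 1 atm. From electronic to Gibbs free energy a barrier adds three changes: zero-point energy, thermal enthalpy, and entropy times minus the temperature. 19.4 kcal/mol in electronic energy, 18.7 kcal/mol in free energy: a correction of -0.7 kcal/mol. 333 reactions counted for the class: a median correction of -0.6 kcal/mol, four in five between -1.4 kcal/mol and 0.0 kcal/mol; here it lies inside that range. Among these reactions a correction of -0.6 kcal/mol brought the electronic barrier to the one in free energy, within a margin of 0.8 kcal/mol, in at least four cases in five. For this reaction the median correction gives 18.8 kcal/mol, the computed barrier 18.7 kcal/mol: a gap of 0.1 kcal/mol, inside the margin. This step's electronic barrier is better taken from ωB97M-V/def2-TZVP, which on the same geometries gives 26.5 kcal/mol.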